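Groups at the reacting carbons, straight off the drawing of `C/[CH:6]=[C:9](N)\[C:7](C)=[CH:1]\O>>C[CH:6]1[CH:1](O)[C:7](C)=[C:9]1N`: C1 bears a hydroxyl group and a hydrogen, C6 a methyl group and a hydrogen, C7 a methyl group, C9 an amino group. Sorted by what happens to the bonds, this step stands with steps that start from one molecule, from a public data set, recomputed at one level, in which likewise a carbon-carbon bond forms, a carbon-carbon single bond becomes a double bond and two carbon-carbon double bonds become single bonds. Of a structure only the changing bonds, and which of them have an atom in common, decide on membership; 10 non-hydrogen atoms is the largest member's size.

The reactant is an open chain of four carbons in the order C6, C9, C7, C1: a diene with double bonds between C6 and C9 and between C7 and C1, linked through the single bond between C9 and C7. Read by its functional groups, the hydroxyl-bearing end is an enol and the amino-bearing end is an enamine. The two chain ends are the atoms that join: C1-C6 forms. In the same step C9-C6 drops to a single bond, C7-C1 drops to a single bond, and C9-C7 rises to a double bond. What is new in `C[C:7]1=[C:9](N)[CH:6](C)[CH:1]1O` is a four-membered carbon ring, a cyclobutene, with its double bond between C7 and C9. C1 is now an alcohol carbon in the ring, with its hydroxyl group and hydrogen; C6 is a ring carbon with its methyl group and hydrogen; C7 and C9 are the alkene carbons, bearing methyl and amino.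

In this class one molecule passes through the saddle point; its barriers here are measured from the minimum at the reactant end of the path, at B3LYP-D3(BJ)/def2-SVP, gas phase, on that level's own geometries and harmonic frequencies. A barrier with zero-point energy is the electronic barrier plus the change in the energy that vibrations retain at absolute zero. For this step the calculation gives 33.7 kcal/mol in electronic energy and 32.6 kcal/mol with zero-point energy: its correction is -1.1 kcal/mol. 344 steps of the class are counted: their median correction is -1.3 kcal/mol, and four of five run from -1.8 kcal/mol to -0.8 kcal/mol; this step's correction lies inside that range. The rule to carry over: electronic barrier less 1.3 kcal/mol gives the barrier with zero-point energy, within 0.5 kcal/mol for at least four in five counted steps. Here: 33.7 kcal/mol less 1.3 kcal/mol leaves 32.4 kcal/mol, against 32.6 kcal/mol computed: 0.2 kcal/mol apart, inside the margin.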